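In `N#Cc1cccc([C:7]#[N+:4][O-:1])c1` the reacting carbon C7 hangs on a benzene ring that also carries a cyano group, placed meta to C7. C7 is triply bonded to N4, which bears a formal positive charge, and N4 is bonded to O1, which bears a formal negative charge. The other molecule, `[CH2:9]=[C:2](C)F`, is an alkene whose carbon C2 holds a methyl group and a fluorine, while C9 is an unsubstituted methylene end. The labelled reaction is `N#Cc1cccc([C:7]#[N+:4][O-:1])c1.C[C:2](F)=[CH2:9]>>C[C@:2]1(F)[O:1][N:4]=[C:7](c2cccc(C#N)c2)[CH2:9]1`.

Two new bonds appear in the product as drawn: C7-C9 forms and O1-C2 forms. The oxygen thus ends up on the carbon that carries fluorine and methyl, and the methylene end is attached to the carbon that bears the aryl group. C7-N4 drops to a double bond, and C9-C2 drops to a single bond. At the saddle point the reacting atoms form a ring of five atoms, made up of O1, N4, C7, C9 and C2.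

What the drawn structures leave open is the height of this saddle point and the energy of the product against the two reactants. How far does either number depend on the level chosen for the energy? All stationary points were optimised at B3LYP-D3(BJ)/def2-SVP, and each other level enters as a single point on those structures. On conventions, energies are given in electronic energy at B3LYP-D3(BJ)/def2-SVP in the gas phase, unless something else is named, and a barrier is counted from the separated molecules.

At the geometry's own level the calculation finds a barrier in electronic energy above the separated molecules at B3LYP-D3(BJ)/def2-SVP in the gas phase that comes to 8.9 kcal/mol. Ring closure comes with a reaction energy of -52.0 kcal/mol in electronic energy between the separate, relaxed molecules of the two sides at B3LYP-D3(BJ)/def2-SVP in the gas phase.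

The next level keeps the basis set. Here the result is a barrier in electronic energy above the separated molecules at B3LYP/def2-SVP//B3LYP-D3(BJ)/def2-SVP in the gas phase that comes to 15.2 kcal/mol. Set against the geometry's own level, in electronic energy in the gas phase, the change from B3LYP-D3(BJ)/def2-SVP to B3LYP/def2-SVP//B3LYP-D3(BJ)/def2-SVP raises the barrier, counted from the separated molecules, by 6.3 kcal/mol. For the product side the computed value is a reaction energy of -45.9 kcal/mol in electronic energy between the separate, relaxed molecules of the two sides at B3LYP/def2-SVP//B3LYP-D3(BJ)/def2-SVP in the gas phase.

The third level differs in both parts of its name. The single points yield a barrier in electronic energy above the separated molecules at M06-2X/6-311+G(d,p)//B3LYP-D3(BJ)/def2-SVP in the gas phase that comes to 14.7 kcal/mol, accompanied by a reaction energy of -57.6 kcal/mol in electronic energy between the separate, relaxed molecules of the two sides at M06-2X/6-311+G(d,p)//B3LYP-D3(BJ)/def2-SVP in the gas phase. For this one saddle point, in electronic energy in the gas phase, the change from B3LYP-D3(BJ)/def2-SVP to M06-2X/6-311+G(d,p)//B3LYP-D3(BJ)/def2-SVP raises the barrier, counted from the separated molecules, by 5.8 kcal/mol.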